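Look at the two structures with me, as somebody did who had nothing else to go on. The forecaster thought at once of a dipole closing a ring onto an alkene that carries a methylthio group. What did it make of the substituents? The forecaster reasoned that the trifluoromethyl group should pull the dipole's empty orbital down, and that the dipole would therefore act as a strong electrophile toward this alkene. It reasoned that the orientation given here would be the harder of the two possible ones, so that the barrier should come out somewhat raised yet still moderate. The forecaster judged that part of the entropic price would already be paid in the complex of the two molecules. On the geometry, the forecaster argued that the filled orbital of the alkene and the empty orbital of the dipole would carry the main interaction. From that it expected the new carbon-carbon contact to be the shorter one at the saddle point and the new oxygen-carbon contact the longer one. The forecaster thought that the sulfur lone pair could steady positive character on the carbon next to it, and mistakenly took this to push the geometry the same way, though such donation favours bonding first at the alkene's far carbon, which here joins the oxygen. And the position of the saddle point? The forecaster pictured both contacts as still long and the dipole as only starting to bend, and it guessed an early transition state.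

Now let us set the scene properly before any number comes in. The whole reaction is `FC(F)(F)[C:3]#[N+:7][O-:8].CS[CH:2]=[CH2:5]>>CS[C@H:2]1[C:3](C(F)(F)F)=[N:7][O:8][CH2:5]1`. You need names for the two molecules: partner A is `[O-:8][N+:7]#[C:3]C(F)(F)F`, which bears C3, N7 and O8, and partner B is `[CH2:5]=[CH:2]SC`, which bears C2 and C5. Read the drawing and you see what has to happen. C3-C2 forms and O8-C5 forms, and with N7 between C3 and O8 the product `CS[C@@H:2]1[CH2:5][O:8][N:7]=[C:3]1C(F)(F)F` holds a ring of five atoms. C2 keeps its methylthio group and C3 keeps its trifluoromethyl group, so the two substituents end up on neighbouring ring carbons. C5 is the methylene end, and it is bonded to oxygen in the product.

How long are the two new contacts at the saddle point? Start with the carbon-carbon one: the optimised structure has C3-C2 measuring 2.18 Å at the transition state. On this length, the forecast of 2.15 Å for C3-C2 came out 0.03 Å too short, which counts as a hit. Then the oxygen end, where you find O8-C5 measuring 2.37 Å. The forecast of 2.35 Å for O8-C5 came out 0.02 Å too short, which counts as a hit. For scale, the same two bonds finish with C3-C2 measuring 1.51 Å at the product end of the path and O8-C5 measuring 1.45 Å.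

How far have the bonds come in electronic terms? One convention before we go on: the bond orders are of Wiberg's kind, in the IAO basis and the charges are IAO charges, at B3LYP-D3(BJ)/def2-SVP. With that settled, C3-C2 has covered 31% of the way to its product bond order at the transition state, and O8-C5 has covered 24% of the way to its product bond order. You can also take both at once: the two forming bonds have made 28% of their change in bond order on average. As to where the saddle point lies on the way, the blind forecast that the transition state would be early holds: the saddle point is early.

What about the flow of charge between the two molecules? In the calculation partner A has taken up 0.10 e of charge at the transition state. The orbital energies belong beside this, and there the gap from the HOMO of partner B to the LUMO of partner A at B3LYP-D3(BJ)/def2-SVP, 5.0 eV, is smaller than the gap from the HOMO of partner A to the LUMO of partner B at B3LYP-D3(BJ)/def2-SVP, 8.6 eV.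

That leaves the energy, and here is how it is counted: barriers are counted from the complex of the two partners; unless something else is named they are given in free energy (harmonic, 1 atm), in the gas phase, at B3LYP-D3(BJ)/def2-TZVP//B3LYP-D3(BJ)/def2-SVP. What does it cost to bring the two molecules into shape? The computed split says that the 20.4 kcal/mol of electronic energy to distort partner A, the 5.2 kcal/mol of electronic energy to distort partner B and the electronic interaction energy of -16.4 kcal/mol between them add up to the barrier of 9.2 kcal/mol in electronic energy above the separated molecules at B3LYP-D3(BJ)/def2-SVP in the gas phase. What does the ring closure return at the end? The path closes with a reaction energy of -30.1 kcal/mol in free energy (harmonic, 1 atm) between the minima at the two ends of the path at B3LYP-D3(BJ)/def2-TZVP//B3LYP-D3(BJ)/def2-SVP in the gas phase. And the climb itself? The calculation gives a 20.0 kcal/mol barrier in free energy (harmonic, 1 atm) above the complex of the two partners at B3LYP-D3(BJ)/def2-TZVP//B3LYP-D3(BJ)/def2-SVP in the gas phase. For this height, the blind forecast of 18.0 kcal/mol for the barrier in free energy (harmonic, 1 atm) above the complex of the two partners at B3LYP-D3(BJ)/def2-TZVP//B3LYP-D3(BJ)/def2-SVP in the gas phase came out 2.0 kcal/mol too low, which counts as a hit. For steps of this kind the more reliable ωB97M-V/def2-TZVP puts the reaction energy about 12 kcal/mol lower than B3LYP-D3(BJ)/def2-TZVP does, which would make it about -42 kcal/mol in free energy for this step.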